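The bonds that have to be made and broken carry their atom labels in the reaction as drawn: `Cl[C:10]([CH:3]=[C:7]=[O:5])=[O:4].C[Si](C)(C)[C:8]#[CH:6]>>C[Si](C)(C)[c:8]1[c:7](=[O:5])[cH:3][c:10](Cl)[o:4][cH:6]1`. The step drawn here, read from left to right, is a [4+2] cycloaddition of an alpha-oxoketene with an alkyne to a 4H-pyran-4-one.

Two bonds form, O4-C6 and C7-C8. No bond breaks outright, and neither molecule gives up an atom: the remaining changes are changes of bond order between atoms that stay joined. The alpha-oxoketene `[O:5]=[C:7]=[CH:3][C:10](=[O:4])Cl` is a chain of three carbons. C10 at one end bears the chlorine and a double bond to O4, which makes it the carbon of an acid chloride. C3 in the middle bears one hydrogen and a double bond to C7. C7 at the other end is the ketene carbon, with its double bond to O5. The stretch O4, C10, C3, C7 is the part of this molecule that takes up the alkyne, with O4 and C7 as its two ends. The alkyne `[CH:6]#[C:8][Si](C)(C)C` is a terminal one: C6 bears a hydrogen, C8 bears the trimethylsilyl group, and a triple bond joins them. As drawn, the silyl-bearing C8 bonds to the ketene carbon C7, and the hydrogen-bearing C6 bonds to O4. Within the chain, O4-C10 drops to a single bond, C3-C7 drops to a single bond, and C10-C3 rises to a double bond. C6-C8, triple in the alkyne, is a double bond in the product. What is new in `C[Si](C)(C)[c:8]1[cH:6][o:4][c:10](Cl)[cH:3][c:7]1=[O:5]` is a six-membered ring closed by O4-C6 and C7-C8, with O4 as its one ring oxygen, O5 as the ketone oxygen on C7, the chlorine on C10 and the trimethylsilyl group on C8.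

In this class two molecules meet at the saddle point; level, geometries and harmonic frequencies: B3LYP-D3(BJ)/def2-SVP, gas phase; both barriers count from the separated molecules. The energy that vibrations keep at absolute zero, the zero-point energy, differs between starting point and saddle point: that difference is added. This reaction's barrier: 12.5 kcal/mol in electronic energy, 13.4 kcal/mol with zero-point energy; the correction is +0.9 kcal/mol. 239 reactions of the class are counted: their median correction is +1.0 kcal/mol, and four of five run from +0.7 kcal/mol to +1.3 kcal/mol. For a further reaction of the class: its electronic barrier plus 1.0 kcal/mol, margin 0.3 kcal/mol: enough in at least four of five counted reactions. For this reaction the sum is 13.5 kcal/mol, the computed barrier 13.4 kcal/mol: a gap of 0.1 kcal/mol, inside the margin. On the same geometries the more reliable ωB97M-V/def2-TZVP gives this step an electronic barrier of 20.0 kcal/mol.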